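Student: Given only the drawing of this ring closure, how high a barrier and what kind of transition state would one write down, and what does the calculation give?

Tutor: Begin with what the forecaster could see. It had the two structures, the open chain `O=[C:4]=[N:7]/[C:3](O)=[CH:2]/O` and the ring `O=[C:4]1[N:7]=[C:3](O)[C@H:2]1O`, the list of bonds that change, the level, the medium and the questions. It saw no energy, no length and no bond order from the calculation.

The drawings themselves say a good deal. C2 is the outer carbon of the enol double bond and carries a hydroxyl group. C3 carries the other hydroxyl group and is joined to N7. C4 is the middle carbon of the isocyanate group. C2-C4 forms, so a ring of four atoms closes. C3-C2 drops to a single bond, C3-N7 rises to a double bond, and N7-C4 drops to a single bond. The oxygen on C4 stays outside the ring.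

Now the reasoning. The forecaster pictured the step as a closure of the conjugated chain in which the lone pair on nitrogen could take part. It reasoned that the enol carbon could therefore swing toward the isocyanate carbon without the full twist of an all-carbon closure, which should ease the climb. The forecaster thought that the two hydroxyl groups would keep the enol end nucleophilic toward an electrophilic isocyanate carbon. Against this, the forecaster judged that the small unsaturated ring would be costly and would give up the conjugation of the open chain. It expected an energy cost for the step as a whole. From that cost the forecaster inferred that the transition state should look like the product, and that the new bond should already be short there.

Then the calculation. Along the reaction coordinate, along the path the bonds change in one stage, and the saddle point carries a single imaginary frequency of 514i cm-1. A word on terms: by bond order is meant the Wiberg bond order in the IAO basis, by charge the IAO charge, at B3LYP-D3(BJ)/def2-SVP. The saddle point shows C2-C4 at 2.06 Å at the transition state and a bond order of 0.40 for C2-C4. On that scale, C2-C4 has covered 43% of the way to its product bond order. In the closed ring the calculation gives C2-C4 at 1.57 Å at the product end of the path.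

For the energies, a convention: what follows is electronic energy at M06-2X/def2-TZVP on geometries from B3LYP-D3(BJ)/def2-SVP in the gas phase wherever nothing else is named, with each barrier counted from the minimum at the reactant end of the path. The calculation gives a reaction energy of 10.8 kcal/mol in electronic energy between the minima at the two ends of the path at M06-2X/def2-TZVP//B3LYP-D3(BJ)/def2-SVP in the gas phase. As for the climb, on this one geometry the barrier in electronic energy above the minimum at the reactant end of the path in the gas phase comes to 34.0 kcal/mol at B3LYP-D3(BJ)/def2-SVP, 29.9 kcal/mol at ωB97M-V/def2-TZVP and 33.1 kcal/mol at M06-2X/def2-TZVP.

Now the verdicts, one at a time. On the energy: the blind forecast of 34.0 kcal/mol for the barrier in electronic energy above the minimum at the reactant end of the path at M06-2X/def2-TZVP//B3LYP-D3(BJ)/def2-SVP in the gas phase came out 0.9 kcal/mol too high, which counts as a hit. On the length of the new bond: the blind forecast of 2.02 Å for C2-C4 at the transition state came out 0.04 Å too short, which counts as a hit. On the place of the saddle point along the path: the blind forecast that the transition state would be late does not hold: the transition state is central.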